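`O[CH:1]=[O:3].C#[C:7][C:6](C)=O`

The bonds to make and break run between the labelled atoms C1, C7, C6 and O3 of `O[CH:1]=[O:3].C#[C:7][C:6](C)=O>>C#[C:7][CH:1](O)[O:3][C:6](C)=O`. In this step a carbon-carbon bond forms, a carbon-oxygen bond forms, a carbon-carbon bond breaks and a carbon-oxygen double bond becomes a single bond; the steps of its class, steps that start from two molecules, taken from a public data set and computed anew, all share this pattern of bonds between the same elements. Membership goes by the changing bonds and by which of them share an atom, not by what else the molecules bear; the largest member has 10 non-hydrogen atoms. Formic acid, `[O:3]=[CH:1]O`, offers C1, a carbon that carries one hydrogen, a hydroxyl group and a double bond to O3. Its partner `C#[C:7][C:6](C)=O` is a ketone on an alkyne: C6 is the carbonyl carbon, with a methyl group and its own oxygen on it, and C7 is the inner alkyne carbon, attached to C6 on one side and triply bonded to the terminal carbon on the other. The new bond C1-C7 joins the acid carbon to that alkyne carbon, and the new bond C6-O3 joins the ketone carbon to the acid's carbonyl oxygen. C6-C7 is the link that is lost, and C1-O3 drops to a single bond. At the saddle point C1, O3, C6 and C7 form a ring of four atoms. In the product `C#[C:7][CH:1](O)[O:3][C:6](C)=O`, C1 bears a hydrogen, the hydroxyl group, the ethynyl group and O3, and C6 bears the methyl group, its carbonyl oxygen and O3, which makes an acetate ester on the carbon of the former acid. Gas phase, electronic energies, barriers from the separated molecules; the geometries come from B3LYP-D3(BJ)/def2-SVP. Between B3LYP/def2-SVP and B3LYP-D3(BJ)/def2-SVP this step's barrier moves by -4.3 kcal/mol: from 58.0 kcal/mol to 53.7 kcal/mol. In its class, 73 steps computed alike, the same change comes to -5.4 kcal/mol in the median and to between -7.3 kcal/mol and -4.3 kcal/mol in eight of ten: this step lies at the upper edge of that span. For a next step of this class computed alike, add the class's median to its barrier at B3LYP/def2-SVP and allow 1.9 kcal/mol either way for the barrier at B3LYP-D3(BJ)/def2-SVP: eight of ten or more of the counted steps lay inside. Left as it stands, this step's 58.0 kcal/mol at B3LYP/def2-SVP lies 4.3 kcal/mol from its barrier at B3LYP-D3(BJ)/def2-SVP; the sum with the median, 52.6 kcal/mol, is 1.1 kcal/mol off, within the allowance. This step belongs to the 73 steps counted.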